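`COc1cc(N)c(Cl)cc1C(=O)N[C@]12CC[C@H](CC1)[N@+:5]([CH2:1][CH:6]=[CH2:3])([O-:8])C2`

The bonds to be made and broken are C3-O8 and C1-N5, in this step: `COc1cc(N)c(Cl)cc1C(=O)N[C@]12CC[C@H](CC1)[N@+:5]([CH2:1][CH:6]=[CH2:3])([O-:8])C2>>[CH2:1]=[CH:6][CH2:3][O:8][N:5]1C[C@]2(CC[C@@H]1CC2)NC(c1cc(c(N)cc1OC)Cl)=O`. The drawing shows a [2,3]-sigmatropic shift of an N-allyl amine oxide.

C3-O8 forms, and C1-N5 breaks. What do the drawn structures say of N5 and O8? They are bonded on both sides of the arrow. In the reactant N5 bears a formal positive charge and O8 a formal negative charge; in the product both atoms are neutral.

What becomes of the three carbons C1, C6 and C3? They make up the allyl group. C3-C6 turns into a single bond, and C6-C1 rises to a double bond. The group is joined to N5 through C1 in the reactant and to O8 through C3 in the product.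

What sits next to the reacting atoms? N5 is a ring atom of a bicyclic amine, bonded to a ring methine carbon and a ring methylene carbon. That methylene carbon is joined to a bridgehead carbon bearing the amide nitrogen.

How long is the breaking bond in the reactant? The reactant has a C1-N5 length of 1.51 Å at the reactant end of the path. And the forming bond in the product? The product has C3-O8 at 1.42 Å at the path's product end.

What lengths does the saddle point show? The transition state has 1.94 Å for C3-O8 and 1.99 Å for C1-N5 at the transition state.

How far have these bonds changed there? In this text, the bond orders are Wiberg values, from GFN2-xTB. The saddle point has C3-O8 with a bond order of 0.43 in the transition state and C1-N5 with a bond order of 0.37.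

What of the allyl carbons in that same structure? It has C6-C1 with a bond order of 1.47 and C3-C6 with a bond order of 1.44.

How high is the saddle point? For the energies, gas-phase electronic energy is meant, measured from the minimum on the reactant side, save where noted. A neural network potential named OrbMol v2 gave energies and geometries. The calculation yields a 21.9 kcal/mol barrier. One starting conformer underlies the barrier.

Where do the two sides of the step stand? The step has a reaction energy that comes to -9.5 kcal/mol between the two end minima. The potential approximates ωB97M-V with def2-TZVPD. A correction fitted to DFT on related steps lowered the energy of the saddle point by three tenths of a kcal/mol.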